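The pyrimidine ring, the sulfur link, the difluoromethylene and the methyl-bearing benzoxazole ring stay the same on both sides of this step. Here is the step: `[Au+:2]<-1(<-[C:3](#[C:4]1c1cnc(nc1[NH2:1])SC(F)(F)c1nc2c(C)cccc2o1)C)<-[P:5](c1ccccc1)(c1ccccc1)c1ccccc1>>[Au:2](<-[P:5](c1ccccc1)(c1ccccc1)c1ccccc1)[C:4]1c2cnc(SC(F)(c3nc4c(cccc4C)o3)F)nc2[NH2+:1][C:3]=1C`. The step is the attack of an ortho heteroatom on an aryl alkyne bound to gold. I read the metal first. Arrows in the drawing mark atoms through which ligands lend electrons to the metal, and neighbouring carbons with arrows are held side-on as one unit. In the starting complex Au2 bears triphenylphosphine. Au2 also holds C3 and C4 of the alkyne. C3 carries a methyl, C4 carries the pyrimidine, and N1 is the amino nitrogen on the neighbouring ring carbon. As the drawing has it, C3-N1 forms while Au2-C3 breaks. Behind the energies and geometries stands the neural network potential OrbMol v2. The complex bears one positive charge overall, and the counterion was left out.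

The forecaster was given the drawing, the kind of step, the method and a note on the starting form, and no number. The forecaster took the phosphine for a strong, bulky donor that left the gold cation a selective pi acid, holding the alkyne side-on with the metal about equally far from C3 and C4. To reach the saddle point, the metal had to slip toward C4, leaving C3 electrophilic, and the methyl on C3 was counted as a help to positive charge there. N1 looked like a poor nucleophile, its electrons delocalised into an electron-poor pyrimidine, and attack meant twisting and pyramidalising that nitrogen. The endo closure also looked strained, with a nearly linear alkyne forced to bend and N1 arriving at a poor angle. With no base present, the product kept both protons on a tetrahedral ammonium nitrogen, cut off from the new ring's aromatic system, and the new bonds seemed to pay back only part of that penalty. An uphill step called for a late saddle point, only a little above the product. C3-N1 was therefore taken as fairly advanced, and Au2-C3 as stretched well beyond bonding.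

I take the energies. OrbMol v2 was fitted to ωB97M-V/def2-TZVPD, and a small network taught at this level on similar steps corrected the electronic energies. Zero-point energy is left out of the electronic energies. Energies are gas-phase electronic energy, measured from the starting form. The computation finds a barrier of 21.2 kcal/mol. The barrier rests on one initial conformer. For the barrier the guess stood at 23.0 kcal/mol, 1.8 kcal/mol too high. The second minimum sits 4.0 kcal/mol above the first. The guess for the end minus the start, 14.0 kcal/mol, turned out 10.0 kcal/mol too high. Then the bonds. C3-N1 is 2.22 Å at the saddle and 1.53 Å after the step. The guess of 1.85 Å for C3-N1 at the saddle ended up 0.37 Å too short. Au2-C3 moves from 2.27 Å through 2.89 Å in the transition structure to 3.14 Å. For Au2-C3 at the saddle the guess stood at 2.85 Å, 0.04 Å too short. I check the frame around the metal. At the saddle point Au2-C4 stands at 2.10 Å; it is 2.30 Å before the step and 2.06 Å after the step. At the saddle point C4-C3 is 1.27 Å; it is 1.23 Å before the step and 1.34 Å after the step. The angle Au2-C4-C3 reads 116° at the transition state, against 73° before the step and 134° after the step. The angle P5-Au2-C4 is 167° both at the saddle point and after the step. Au2-P5 is 2.30 Å before the step, 2.30 Å at the saddle and 2.31 Å after the step.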